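In `CC(=O)[N-:3][N+:4](C)=[CH2:9].Brc1ccc([C:6]#[CH:1])cc1>>CC(=O)[N:3]1[N:4](C)[CH2:9][C:6](c2ccc(Br)cc2)=[CH:1]1`, the bonds to be made are C9-C6 and N3-C1, while C9-N4 drops to a single bond and the triple bond C6-C1 becomes a double bond. As drawn, from left to right, this step is a 1,3-dipolar cycloaddition of an azomethine imine to an alkyne.

What does the first reactant bring to these bonds? In `[CH2:9]=[N+:4](C)[N-:3]C(C)=O`, C9 is a methylene carbon with two hydrogens, double-bonded to N4, and N4 is bonded to N3. N4 bears a methyl group and the formal positive charge. N3 bears an acetyl group and the formal negative charge.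

What does the second reactant bring? `[CH:1]#[C:6]c1ccc(Br)cc1` is a terminal alkyne. C1 bears one hydrogen, and C6 bears a benzene ring with a bromine atom para to the alkyne.

Which end of the one molecule meets which end of the other? As drawn, the methylene carbon C9 joins C6, the carbon with the benzene ring, and N3 joins C1, the carbon with the hydrogen.

What is new in the product `CC(=O)[N:3]1[CH:1]=[C:6](c2ccc(Br)cc2)[CH2:9][N:4]1C`? It has a new five-membered ring with two adjacent nitrogen atoms, and N3 and N4 now carry no formal charge. C9 is a ring methylene between N4 and C6, and C6 and C1 are the two alkene carbons of the ring.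

Geometries from B3LYP-D3(BJ)/def2-SVP; on them electronic energies in the gas phase, barriers from the separated molecules. This step's barrier is 8.0 kcal/mol at B3LYP-D3(BJ)/def2-SVP and 11.6 kcal/mol at B3LYP-D3(BJ)/def2-TZVP: it moves by +3.6 kcal/mol. In its class the 392 steps computed alike have a median move of +4.2 kcal/mol; eight of ten moves range from +3.2 kcal/mol to +5.2 kcal/mol: this step lies inside that span. On a next step computed alike the B3LYP-D3(BJ)/def2-SVP barrier and the class's median together estimate the barrier that B3LYP-D3(BJ)/def2-TZVP would give, allowance 1.0 kcal/mol: for eight of ten or more of the counted steps the allowance was enough. Before anything is added, this step's two barriers stand 3.6 kcal/mol apart; the sum with the median, 12.2 kcal/mol, is 0.6 kcal/mol off, within the allowance. The 392 steps counted include this step.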